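`c1c[c:4]([NH:3][C:1]([C:6]2[N:5](C)S(c3c(ccc(c3)C)C=2[OH:8])(=O)=O)=[O:2])[cH:7]cc1`

Every bond stays in place on both sides of this step: the sulfonyl group and the methyl on N5 in the sulfur-bearing ring, the enol hydroxyl at O8, the carbonyl C1-O2 and the phenyl ring on N3. The drawing at each end is the same: `c1c[c:4]([NH:3][C:1]([C:6]2[N:5](C)S(c3c(ccc(c3)C)C=2[OH:8])(=O)=O)=[O:2])[cH:7]cc1`. Your question was a single line: how much does the turn about C1-N3 cost? The motion is a turn about the carbon-nitrogen bond in an N-aryl amide. At the outset H3 stands on the side of O2, and at the finish C4 does. OrbMol v2 (a neural network potential) produced both geometries and energies.

From the drawing alone, the forecaster judged the start to be the less favoured form of the amide, with the phenyl ring pushed toward the crowded C6 and N5, where it had to twist out of plane and lost some conjugation with the nitrogen lone pair. At the end the forecaster saw the normal arrangement, with the ring lying nearly flat, the hydrogen on C7 near O2, and H3 pointing toward N5 for a weak contact. The hydrogen bond from the enol hydrogen on O8 to O2 seemed likely to survive in both forms, so the forecaster let it cancel and placed the end clearly below the start. For the barrier, the forecaster reasoned that the nitrogen lone pair had to turn away from the carbonyl, and that the aryl group and the electron-rich enol both weakened the amide resonance, while the enol hydrogen bond polarised O2 and pushed back only a little. The forecaster then took the barrier from the normal form and subtracted the strain already held in the start. At the saddle, the forecaster pictured a pyramidal nitrogen and, with the resonance gone, a stretched C1-N3.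

Now to the calculation, beginning with your question. Gas-phase electronic energy is meant, counted from the starting minimum, where nothing else is named. The path crosses a saddle point 12.2 kcal/mol above the start in electronic energy and carries a barrier of 12.1 kcal/mol in free energy at 298 K, low modes after Grimme. One starting conformer lies behind the barrier. The forecast of 12.5 kcal/mol for the barrier in electronic energy proved 0.3 kcal/mol too high. The same top also gives a return barrier of 17.7 kcal/mol in electronic energy. The end lies 5.5 kcal/mol below the start in electronic energy. The guess for end minus start in electronic energy, -6.0 kcal/mol, proved 0.5 kcal/mol too low. In free energy at 298 K the end lies at -4.8 kcal/mol against the start. The potential approximates ωB97M-V in def2-TZVPD.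

Now walk the atoms along the path. C1-N3 is 1.37 Å at the outset, 1.44 Å at the top and 1.36 Å at the finish. For the axis at the saddle point the guess, 1.44 Å, equals what was computed. The total of the bond angles around N3 goes from 360° at the outset to about 345° at the top and to 360° at the finish. At the outset C1-O2 is 1.21 Å, at the top 1.20 Å, at the finish 1.22 Å. At the top both groups on N3 lean toward O2, one on each face of the carbonyl plane. Read the two torsions as a pair, one for each group on N3. The dihedral angle O2-C1-N3-H3 reads 72° at the top, against about 10° at the outset and about 180° at the finish. The torsion angle O2-C1-N3-C4 reads -63° at the top, against about -165° at the outset and about 0° at the finish. Then follow H3 toward the enol oxygen. At the outset the distance H3···O8 is 3.7 Å, at the top 3.4 Å, at the finish 1.9 Å. On this path H3 ends up pointing toward O8, so the guess that it would point toward N5 did not hold. Nor did the guess that the enol hydrogen bond to O2 would survive in both forms, since O2 faces away from O8 at the finish. Last, look at the two bonds on either side of the amide. A turn about C6-C1 comes with the motion. At the outset the departure from flat about C6-C1 is about 40°, at the top about 20°, at the finish about 5°. A turn about N3-C4 comes with the motion. The twist about N3-C4 (zero when flat) reads about 30° at the top, against about 40° at the outset and about 5° at the finish. Only one of the two paths over the top was computed.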